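I start with what is drawn. The reactant is `C/[CH:4]=[CH:6]/[CH2:5][O:7]/[CH:2]=[CH:3]/c1cccnc1`. O7 is the ether oxygen. On one side it holds the methylene C5, on the other the vinylic C2. C5 leads on to C6, and C6 is doubly bonded to C4, which carries a methyl group. C2 is doubly bonded to C3, and C3 carries the pyridyl ring. I count the chain: C3, C2, O7, C5, C6, C4. Its two ends, C3 and C4, are not bonded.

Now the product, `C[C@H:4]([CH:6]=[CH2:5])[C@H:3](c1cccnc1)[CH:2]=[O:7]`. I go through the bonds one at a time. C3-C4 forms. O7-C5 breaks. C2-O7 rises to a double bond, which gives the aldehyde. C5-C6 rises to a double bond, which gives the terminal vinyl group. C3-C2 drops to a single bond. C6-C4 drops to a single bond. C3 and C4 both become stereocentres, the one with the pyridyl ring, the other with the methyl group. Nothing is left over. It is a single step.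

At the saddle point the reacting atoms form a ring of six atoms, and its shape is a chair. That geometry, and those of the two minima, were optimised at B3LYP-D3(BJ)/def2-SVP in the gas phase. The remaining levels are single points on those geometries.

My questions are these. How high is the barrier at the geometry's own level? What does each of the three remaining levels give for it? What do they give for the reaction energy? By how much, and which way, does each differ from the geometry's own level?

I fix the convention: energies are given in electronic energy at B3LYP-D3(BJ)/def2-SVP in the gas phase, unless something else is named, and a barrier is counted from the reactant at its lowest located minimum.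

Barriers come next, and I commit to them as a set: on the geometries optimised at B3LYP-D3(BJ)/def2-SVP, the saddle point's and those of the minima on both sides, the barrier in electronic energy above the reactant at its lowest located minimum in the gas phase comes to 25.2 kcal/mol at B3LYP-D3(BJ)/def2-SVP, 23.1 kcal/mol at B3LYP-D3(BJ)/6-31G(d), 23.1 kcal/mol at B3LYP-D3(BJ)/def2-TZVP and 27.0 kcal/mol at PBE0-D3(BJ)/def2-TZVP.

Now the reaction energies, in the same order. The geometry's own level yields a -10.2 kcal/mol reaction energy in electronic energy between the separate, relaxed molecules of the two sides at B3LYP-D3(BJ)/def2-SVP in the gas phase. Next I note a -11.2 kcal/mol reaction energy in electronic energy between the separate, relaxed molecules of the two sides at B3LYP-D3(BJ)/6-31G(d)//B3LYP-D3(BJ)/def2-SVP in the gas phase. Then there is a -10.4 kcal/mol reaction energy in electronic energy between the separate, relaxed molecules of the two sides at B3LYP-D3(BJ)/def2-TZVP//B3LYP-D3(BJ)/def2-SVP in the gas phase. The fourth entry is a -10.7 kcal/mol reaction energy in electronic energy between the separate, relaxed molecules of the two sides at PBE0-D3(BJ)/def2-TZVP//B3LYP-D3(BJ)/def2-SVP in the gas phase.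

The shifts of the barrier remain, and I keep the order. In electronic energy in the gas phase, the change from B3LYP-D3(BJ)/def2-SVP to B3LYP-D3(BJ)/6-31G(d)//B3LYP-D3(BJ)/def2-SVP lowers the barrier, counted from the reactant at its lowest located minimum, by 2.1 kcal/mol. In electronic energy in the gas phase, the change from B3LYP-D3(BJ)/def2-SVP to B3LYP-D3(BJ)/def2-TZVP//B3LYP-D3(BJ)/def2-SVP lowers the barrier, counted from the reactant at its lowest located minimum, by 2.1 kcal/mol. In electronic energy in the gas phase, the change from B3LYP-D3(BJ)/def2-SVP to PBE0-D3(BJ)/def2-TZVP//B3LYP-D3(BJ)/def2-SVP raises the barrier, counted from the reactant at its lowest located minimum, by 1.8 kcal/mol.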